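`c1c(Br)ccc(c1)/C=C/C(c1oc[c:9]c1OC[CH:6]=[CH2:8])=O`

How high is the barrier to joining the radical carbon C9 to C8, the terminal carbon of the allyl group in this molecule? The step as drawn is `c1c(Br)ccc(c1)/C=C/C(c1oc[c:9]c1OC[CH:6]=[CH2:8])=O>>[CH:6]1COc2c(C(=O)/C=C/c3ccc(cc3)Br)oc[c:9]2[CH2:8]1`. This is a six-membered ring closure by an aryl radical on an allyl group.

What does the drawing demand? In the reactant, C9 is a furan ring carbon with an unpaired electron and no hydrogen. One neighbour of C9 is a ring carbon bearing hydrogen. The other neighbour carries the allyl group through an oxygen atom, and from that oxygen the chain runs through a methylene group to C6, which is double-bonded to C8. The next ring carbon along holds the carbonyl group of the bromophenyl enone chain. One bond forms, C8-C9, and none breaks. C8-C6 drops to a single bond, and in the product the unpaired electron sits on C6.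

What has to be known next? How close must C8 and C9 come at the transition state, and how much has the length of C8-C6 changed there? The saddle point shows C8-C9 of length 2.32 Å in the transition structure, together with C8-C6 measuring 1.35 Å at the saddle. For comparison, the structures on either side have C8-C6 at 1.32 Å at the path's start and C8-C6 measuring 1.49 Å at the end of the path. The new bond comes to C8-C9 measuring 1.50 Å at the path's end.

What do these geometries cost in energy? Here, numbers mean gas-phase electronic energy, counted from the reactant-side minimum. Both geometries and energies were taken from a neural network potential named OrbMol v2. Closing the ring meets a 5.8 kcal/mol barrier. And where does the step finish? The computation returns a -44.4 kcal/mol reaction energy from the first minimum to the last. A single starting conformer lies behind the barrier. The potential was trained to match ωB97M-V/def2-TZVPD.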